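Student: If I keep one saddle point and change the level of theory, how much does the barrier change?

Tutor: Let us begin with the drawing, `C[S@@:2]([CH2:6][CH3:4])=[N:7]C(=O)OC1CCC1>>[CH2:4]=[CH2:6].C[S:2][NH:7]C(=O)OC1CCC1`. S2 carries a methyl group and an ethyl group, and it is double-bonded to N7. In the ethyl group, C6 is the carbon on S2, C4 is the carbon next to it, and H4 is one of the hydrogens on C4. N7 carries a carbonyl group. The carbonyl carbon bears a further oxygen, and that oxygen sits on a ring of four carbons. Reading across the arrow, H4-N7 forms, H4-C4 breaks and C6-S2 breaks, C4-C6 rises to a double bond, and S2-N7 drops to a single bond.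

The step drawn here, read from left to right, is a syn elimination of a sulfilimine over five centres, the nitrogen taking the beta hydrogen, giving an alkene and a sulfenamide.

The saddle point and the minima on both sides were optimised at B3LYP-D3(BJ)/def2-SVP, and every other level is a single point on those structures. What does each of those levels do to the barrier? How high does the barrier stand at each one? And what lies between the two sides of the step?

We need a convention for the energies: unless something else is named, barriers are counted from the reactant at its lowest located minimum and given in electronic energy, in the gas phase, at B3LYP-D3(BJ)/def2-SVP.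

Take the first single point: with B3LYP-D3(BJ)/def2-SVP as the reference, B3LYP/6-31G(d)//B3LYP-D3(BJ)/def2-SVP gives a barrier, counted from the reactant at its lowest located minimum, that is 2.5 kcal/mol higher, in electronic energy in the gas phase. Next comes the dispersion term on its own: at B3LYP-D3(BJ)/def2-SVP, in electronic energy, the D3(BJ) dispersion term moves the barrier, counted from the reactant at its lowest located minimum, by 1.0 kcal/mol: the two values count as about the same. Now a different level again: with B3LYP-D3(BJ)/def2-SVP as the reference, M06-2X/6-311+G(d,p)//B3LYP-D3(BJ)/def2-SVP gives a barrier, counted from the reactant at its lowest located minimum, that is 5.7 kcal/mol higher, in electronic energy in the gas phase. Its partner with the other basis set comes next: with B3LYP-D3(BJ)/def2-SVP as the reference, M06-2X/def2-TZVP//B3LYP-D3(BJ)/def2-SVP gives a barrier, counted from the reactant at its lowest located minimum, that is 9.4 kcal/mol higher, in electronic energy in the gas phase. One level remains: with B3LYP-D3(BJ)/def2-SVP as the reference, ωB97X-D/6-311+G(d,p)//B3LYP-D3(BJ)/def2-SVP gives a barrier, counted from the reactant at its lowest located minimum, that is 5.6 kcal/mol higher, in electronic energy in the gas phase.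

And the barriers themselves? Level after level on the same structures (the saddle point and the minima on both sides, from B3LYP-D3(BJ)/def2-SVP), the barrier in electronic energy above the reactant at its lowest located minimum in the gas phase reads 25.8 kcal/mol at B3LYP-D3(BJ)/def2-SVP, 28.3 kcal/mol at B3LYP/6-31G(d), 24.8 kcal/mol at B3LYP/def2-SVP, 31.5 kcal/mol at M06-2X/6-311+G(d,p), 35.2 kcal/mol at M06-2X/def2-TZVP and 31.4 kcal/mol at ωB97X-D/6-311+G(d,p).

Now the two sides of the step, each taken as its own relaxed molecules. The level of the geometry gives a -1.5 kcal/mol reaction energy between the separate, relaxed molecules of the two sides, in electronic energy at B3LYP-D3(BJ)/def2-SVP in the gas phase. Beside it stand a -3.4 kcal/mol reaction energy between the separate, relaxed molecules of the two sides, in electronic energy at B3LYP/6-31G(d)//B3LYP-D3(BJ)/def2-SVP in the gas phase and a -7.4 kcal/mol reaction energy between the separate, relaxed molecules of the two sides, in electronic energy at B3LYP/def2-SVP//B3LYP-D3(BJ)/def2-SVP in the gas phase. The next two levels give a -1.9 kcal/mol reaction energy between the separate, relaxed molecules of the two sides, in electronic energy at M06-2X/6-311+G(d,p)//B3LYP-D3(BJ)/def2-SVP in the gas phase and a 2.7 kcal/mol reaction energy between the separate, relaxed molecules of the two sides, in electronic energy at M06-2X/def2-TZVP//B3LYP-D3(BJ)/def2-SVP in the gas phase. The remaining level gives a -2.3 kcal/mol reaction energy between the separate, relaxed molecules of the two sides, in electronic energy at ωB97X-D/6-311+G(d,p)//B3LYP-D3(BJ)/def2-SVP in the gas phase.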